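How high a barrier stands between this ylide and its product? Here is the step: `C[C:9]#[N+][CH-:5]/[CH:2]=[C:7](/c1ccc([N+](=O)[O-])cc1)[CH3:6]>>C/[CH:9]=N/[CH:5]=[CH:2]\[C:7](c1ccc([N+](=O)[O-])cc1)=[CH2:6]`

The step drawn here, read from left to right, is a [1,6] shift of hydrogen from a methyl group, cis to the dipole on the far carbon of the vinyl group, to the nitrile carbon of a C-vinyl nitrile ylide, giving a 2-azatriene.

Start with the left-hand structure. C9 carries a methyl group of its own and is triply bonded to the nitrogen, which has a positive formal charge. C5, on the other side of that nitrogen, has the negative formal charge. C5 is bonded to C2, and C2 is doubly bonded to C7. C7 carries the ring with the nitro group, and it also carries the methyl carbon C6, where H6 sits.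

Compare the two sides and the bookkeeping is plain. H6-C9 forms and H6-C6 breaks. C6-C7 rises to a double bond, C2-C5 rises to a double bond, C7-C2 drops to a single bond, and the triple bond between C9 and the nitrogen drops to a double bond. The hydrogen has to cross from one end of the chain to the other.

What are its bonds at each end? The hydrogen begins with H6-C6 at 1.10 Å at the reactant end of the path and finishes with H6-C9 at 1.11 Å at the product end of the path. Where does it stand on the way across? The optimised saddle point has a single imaginary frequency of 1011i cm-1 and lengths of 1.43 Å for H6-C9 and 1.29 Å for H6-C6 at the transition state.

Length alone leaves open how far each bond has come, and for that we need bond orders. The charges are IAO charges and the bond orders are of Wiberg's kind, in the IAO basis, at B3LYP-D3(BJ)/def2-SVP. The two bonds to the hydrogen have an H6-C6 bond order of 0.55 at the transition state and an H6-C9 bond order of 0.38. H6-C6 has made 43% of its change in bond order, and H6-C9 has made 41% of its change in bond order. H6-C6 and H6-C9 are about equally far along at the transition state. And the carbon chain? It shows a C6-C7 bond order of 1.23 at the transition state, a C2-C5 bond order of 1.36 and a C7-C2 bond order of 1.43.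

Where does this point lie between the two ends? The transition state is central. Is there any intermediate stop on the way? Along the path the bonds change in one stage.

What charge travels with the hydrogen? The calculation has H6 with a charge of 0.13 e at the reactant end of the path and H6 with a charge of 0.12 e at the transition state. The carbon receiving it has C9 with a charge of 0.01 e at the reactant end of the path and C9 with a charge of 0.06 e at the transition state.

Now for the price of the climb. The setting, unless another is named: electronic energy, ωB97M-V/def2-TZVP//B3LYP-D3(BJ)/def2-SVP, the gas phase, with a barrier measured from the minimum at the reactant end of the path. The calculation gives a barrier that comes to 11.8 kcal/mol in electronic energy above the minimum at the reactant end of the path at ωB97M-V/def2-TZVP//B3LYP-D3(BJ)/def2-SVP in the gas phase.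

Does a solvent model move that figure? In the calculation, at B3LYP-D3(BJ)/def2-SVP, in electronic energy, the SMD (solvation model based on density) continuum model of acetonitrile in place of the gas phase raises the barrier, counted from the minimum at the reactant end of the path, by 1.9 kcal/mol. For the other solvent, at B3LYP-D3(BJ)/def2-SVP, in electronic energy, the SMD (solvation model based on density) continuum model of toluene in place of the gas phase raises the barrier, counted from the minimum at the reactant end of the path, by 1.4 kcal/mol.

And where does the step end? It closes with a -24.5 kcal/mol reaction energy in electronic energy between the minima at the two ends of the path at ωB97M-V/def2-TZVP//B3LYP-D3(BJ)/def2-SVP in the gas phase.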